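Drawn step, for my later self: `C[C:6](=[CH2:8])[CH2:7][S@@:3](C)=[N:9]C(=O)c1ccc(Cl)cc1>>C[C:6]([CH2:8][N:9](C(=O)c1ccc(Cl)cc1)[S:3]C)=[CH2:7]`. On the left, S3 carries a methyl group, is doubly bonded to N9 and holds the methylene carbon C7. N9 bears a para-chlorobenzoyl group, with the carbonyl carbon attached straight to N9. C7 is joined to C6, and C6 carries a methyl group and the double bond to the methylene end C8.

The step drawn here, read from left to right, is a [2,3] rearrangement of an allyl sulfilimine to an N-allyl sulfenamide.

Left side first: a neutral sulfilimine, no formal charges drawn, with a defined configuration marked at S3. Right side: a sulfenamide, with no stereo mark at sulfur. In it, N9 has three partners: C8, S3 and the carbonyl carbon of the para-chlorobenzoyl group. S3 has two, N9 and its methyl group. C8 is now a methylene carbon sitting between C6 and N9, and C7 is the methylene end of the alkene.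

Bond bookkeeping, reading left to right. New on the product side: C8-N9 forms, and this joins nitrogen to the end of the allyl unit that held no bond to sulfur on the left. Gone from the product side: C7-S3 breaks, which takes the allyl unit off sulfur. Inside the allyl unit, C6-C7 rises to a double bond and C8-C6 drops to a single bond. The link between sulfur and nitrogen is drawn double on the left and single on the right.

One set of geometries, optimised at B3LYP-D3(BJ)/def2-SVP, serves both levels; each reaction energy is taken between the reactant and the product, each at its lowest located minimum; electronic energies in the gas phase are used throughout. This step's reaction energy is -21.2 kcal/mol at B3LYP-D3(BJ)/def2-SVP and -14.7 kcal/mol at ωB97M-V/def2-TZVP; the shift is +6.5 kcal/mol. In this class, with 70 steps counted, the shift has a median of +6.8 kcal/mol, eight of ten from +5.8 kcal/mol to +8.2 kcal/mol; among those counted, this step lies inside that span. For a further step of this class, add 6.8 kcal/mol to the value at B3LYP-D3(BJ)/def2-SVP, and the result estimates that step's reaction energy at ωB97M-V/def2-TZVP, give or take 1.4 kcal/mol (how far that span reaches from its median); what the margin covers is the shift's spread among the counted steps, not the error of either level. For this step the rule yields -21.2 kcal/mol plus 6.8 kcal/mol, that is -14.4 kcal/mol, where ωB97M-V/def2-TZVP gives -14.7 kcal/mol, 0.3 kcal/mol away, inside the margin; without the median shift the two values lie 6.5 kcal/mol apart.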